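Student: In `CCc1cnc[c:5]([N:1]=[N+:4]=[N-:2])[n:8]1>>CCc1cnc[c:5]2[n:1][n:4][n:2][n:8]12`, how high is the barrier, and what does the transition state look like?

Tutor: Let us go slowly and begin with somebody who had only the drawings to look at. The forecaster thought at once of an azide that would lose its linearity as its end nitrogen N2 came round to the ring nitrogen N8. Now read the drawing with me. C5 carries the azide chain N1, N4, N2, and N8 is the ring atom next to C5. On the right N2 is joined to N8, so a ring closes. One new bond forms, N8-N2. The product `CCc1cncc2nnnn12` has a five-membered ring fused to a six-membered ring. The step drawn here, read from left to right, is an azide-tetrazole ring closure.

Back to the forecaster, who had three things to estimate. The forecaster pictured the lone pair on N8 as the nucleophilic end of the closure. It reasoned that the bend at N4 and the approach of N2 would cost the activation energy. The second ring nitrogen should draw electron density away from N8, and that would raise the barrier somewhat. The same pull should make the azide slightly more willing to accept, and that would partly compensate. The forecaster expected a barrier above that of a simple electron-rich azide.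

Next came the saddle point itself. The forecaster argued that N2 and N8 would still be well separated there compared with the final bond. It expected the contact at that point to be largely electrostatic, with partial orbital overlap. The forecaster judged that the distance would lie roughly midway between the starting separation and the final bond. The azide should then be noticeably bent and still short of a tetrazole, and the transition state should be central.

Now let us turn to the calculation. The setting, unless another is named: electronic energy, ωB97M-V/def2-TZVP//B3LYP-D3(BJ)/def2-SVP, the gas phase, with a barrier measured from the minimum at the reactant end of the path. The search ends at a saddle point with a single imaginary frequency of 284i cm-1. For the height, the calculation finds a barrier of 20.3 kcal/mol at ωB97M-V/def2-TZVP//B3LYP-D3(BJ)/def2-SVP in the gas phase, in electronic energy, above the minimum at the reactant end of the path. The blind forecast of 26.0 kcal/mol for the barrier in electronic energy above the minimum at the reactant end of the path at ωB97M-V/def2-TZVP//B3LYP-D3(BJ)/def2-SVP in the gas phase lies 5.7 kcal/mol over the calculated value. The energy of the whole step comes next, and it is a -4.4 kcal/mol reaction energy at ωB97M-V/def2-TZVP//B3LYP-D3(BJ)/def2-SVP in the gas phase, in electronic energy, between the minima at the two ends of the path.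

Let us look at the new bond. The optimised structures have N8-N2 measuring 1.35 Å at the product end of the path and N8-N2 measuring 1.97 Å at the transition state. The forecast of 1.98 Å for N8-N2 is 0.01 Å longer than the calculated value and counts as a hit.

That leaves the look of the transition state, and for it we need two more tools. The bond orders are of Wiberg's kind, in the IAO basis and the charges are IAO charges, at B3LYP-D3(BJ)/def2-SVP. The ring nitrogen carries -0.31 e on N8 at the reactant end of the path and -0.17 e on N8 at the transition state. The end of the azide carries -0.13 e on N2 at the reactant end of the path and -0.08 e on N2 at the transition state. The bonds of the chain and the ring give N8-N2 with a bond order of 0.46, C5-N1 with a bond order of 1.20 and N4-N2 with a bond order of 2.08. Along the path the bonds change in one stage. N8-N2 stands at 37% of its change in bond order at the transition state. The blind forecast that the transition state would be central does not hold: this is an early transition state.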